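Which bonds have to be made and broken in `C/[C:5]([C:3]#N)=[C:8](\N)[N:6](C)C>>C[N:6](C)[C:3]#N.C[C:5]#[C:8]N`? Sorted by what happens to the bonds, this step stands with steps that start from one molecule, from a public data set, recomputed at one level, in which likewise a carbon-nitrogen bond forms, a carbon-carbon bond breaks, a carbon-nitrogen bond breaks and a carbon-carbon double bond becomes a triple bond. The class takes in which changing bonds share an atom and leaves out all else in a structure; in size the members go up to 10 non-hydrogen atoms.

What is the starting molecule? It is a single open-chain alkene with its double bond between C5 and C8. C5 bears a methyl group and a cyano group, and C3 is the cyano carbon. C8 bears an amino group and a dimethylamino group, and N6 is the nitrogen of the dimethylamino group.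

Which bonds change? N6-C3 forms, joining the dimethylamino nitrogen on C8 to the cyano carbon on C5. C5-C3 breaks, which takes the cyano carbon off C5. N6-C8 breaks, which takes the dimethylamino nitrogen off C8. C8-C5 rises to a triple bond.

What do the reacting atoms form at the saddle point? N6, C3, C5 and C8 form a ring of four atoms there, running C3, C5, C8, N6 and back to C3.

What comes out? Two molecules do. The new N6-C3 bond gives dimethylcyanamide, `C[N:6](C)[C:3]#N`, in which C3 bears N6 in place of C5. The new triple bond gives `C[C:5]#[C:8]N`, in which C5 bears the methyl group and C8 the amino group.

In this class one molecule passes through the saddle point; level, geometries and harmonic frequencies: B3LYP-D3(BJ)/def2-SVP, gas phase; both barriers count from the minimum at the reactant end of the path. At absolute zero the vibrations still hold energy, the zero-point energy; its change up to the saddle point corrects the electronic barrier. This step's barrier: 87.6 kcal/mol in electronic energy, 84.3 kcal/mol with zero-point energy; the correction is -3.3 kcal/mol.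

Among 50 steps of this class the correction runs from -3.8 kcal/mol to -2.2 kcal/mol in four cases of five, with -2.8 kcal/mol as its median; the step told here lies inside that range. To estimate a further step of this class, take 2.8 kcal/mol off its electronic barrier and expect to be within 1.0 kcal/mol, as for at least four in five counted steps. What the median correction gives here, 84.8 kcal/mol, misses the computed 84.3 kcal/mol by 0.5 kcal/mol: inside the margin.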